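`C[N:8]=[N+:9]=[N-:3].CC(=O)O[CH:7]=[C:5](C)C`

Five atoms carry everything that happens here, and they close on themselves: N8, N9 and N3 of the azide, C7 and C5 of the alkene. It is worth checking what the drawings really commit us to. The azide is `C[N:8]=[N+:9]=[N-:3]`, with a methyl group on N8, a formal positive charge on N9 and a formal negative charge on N3. The alkene is `CC(=O)O[CH:7]=[C:5](C)C`, where C7 bears the acetoxy oxygen and one hydrogen, and C5 bears two methyl groups. The product is `CC(=O)O[C@@H:7]1[N:8](C)[N:9]=[N:3][C:5]1(C)C`, a five-membered ring.

Two bonds form. N8-C7 forms between the methylated nitrogen and the oxygen-bearing carbon. N3-C5 forms between the terminal nitrogen and the dimethyl carbon. Within the alkene, C7-C5 drops to a single bond. In the azide, N8-N9 drops to a single bond as well.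

That is all the drawings settle. What do they leave open? How high is the climb? Where along the changing of the bonds does the highest point lie? How long are the two new bonds there, and what are their bond orders? Is there any stop on the way?

What is meant by a bond order has to be known at the outset. Throughout, the charges are IAO charges and the bond orders are of Wiberg's kind, in the IAO basis. The same care goes for energies: energies are given in electronic energy at B3LYP-D3(BJ)/def2-SVP in the gas phase, unless something else is named, and a barrier is counted from the complex of the two partners.

Now the walk from the reactant end. The place to stop is the top of the profile, and the things to look at there are the two gaps across which nitrogen meets carbon. In the calculation, at 41% of the stretch of the path in which the bonds change the electronic energy at B3LYP-D3(BJ)/def2-SVP in the gas phase is 22.1 kcal/mol above the complex of the two partners, with N8-C7 at 2.16 Å (bond order 0.31), N3-C5 at 2.12 Å (0.36). Is this really the saddle point? Indeed, the transition state comes at 41% of the stretch of the path in which the bonds change. As to how that position is to be classed, judged by how far the bond changes have come, the transition state is early.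

The height of the climb deserves a second opinion. On the path's own geometry level the calculation finds a barrier in electronic energy above the complex of the two partners at B3LYP-D3(BJ)/def2-SVP in the gas phase that comes to 22.1 kcal/mol. Single points on the same geometries yield a barrier in electronic energy above the complex of the two partners at ωB97M-V/def2-TZVP//B3LYP-D3(BJ)/def2-SVP in the gas phase that comes to 26.0 kcal/mol.

Each new bond also has a midpoint of its own. For the bond to the oxygen-bearing carbon, N8-C7 is half changed at 57% of the stretch of the path in which the bonds change. For the bond to the dimethyl carbon, N3-C5 is half changed at 50% of that stretch.

Does anything interrupt the way to the ring? On that question, the path has a single stage.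

What remains is the product end, where the same two distances are the thing to inspect, along with the energy relative to the starting complex. Computed there, at 97% of the stretch of the path in which the bonds change the electronic energy at B3LYP-D3(BJ)/def2-SVP in the gas phase is 11.6 kcal/mol below the complex of the two partners, with N8-C7 at 1.58 Å (bond order 0.91), N3-C5 at 1.56 Å (0.92).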